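Two new bonds have to be made in `FC(F)(F)c1ccc([N:8]=[N+:3]=[N-:2])cc1.c1cc([C:1]#[CH:4])co1>>FC(F)(F)c1ccc(-[n:8]2[n:3][n:2][c:1](-c3ccoc3)[cH:4]2)cc1`: N8-C4 and N2-C1. The drawing shows none that breaks outright. N8 is the azide nitrogen that carries the benzene ring with the trifluoromethyl group, and N2 is the terminal nitrogen of the azide. C4 is the alkyne carbon that bears hydrogen, and C1 is the alkyne carbon that bears the furan ring. On the product side, the three azide nitrogens and the two alkyne carbons make up a five-membered ring, and the furan ring and the substituted benzene ring stay attached to it.

As drawn, from left to right, this step is a 1,3-dipolar cycloaddition of an azide to an alkyne.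

Where does the geometry of the saddle point come from? It was optimised at B3LYP-D3(BJ)/def2-SVP, as were the minima on both sides, and each other level named here is a single point on those geometries. What is open can be put as three questions. How high is the barrier at each level? What reaction energy does each level give? How far does each barrier lie from the one at the level of the geometry?

Begin with the barrier at the level of the optimisation. Here the level is B3LYP-D3(BJ)/def2-SVP in the gas phase, energies are told in electronic energy and a barrier is measured from the separated molecules, save where something else is named. The calculation finds a 14.0 kcal/mol barrier above the separated molecules, in electronic energy at B3LYP-D3(BJ)/def2-SVP in the gas phase.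

What do the single points give for this saddle point? Take M06-2X/6-31G(d), then M06-2X/def2-TZVP, which pairs the same functional with another basis set, then PBE0-D3(BJ)/def2-TZVP. The sequence opens with an 18.2 kcal/mol barrier above the separated molecules, in electronic energy at M06-2X/6-31G(d)//B3LYP-D3(BJ)/def2-SVP in the gas phase. The second single point brings a 22.6 kcal/mol barrier above the separated molecules, in electronic energy at M06-2X/def2-TZVP//B3LYP-D3(BJ)/def2-SVP in the gas phase. The third stands at a 16.9 kcal/mol barrier above the separated molecules, in electronic energy at PBE0-D3(BJ)/def2-TZVP//B3LYP-D3(BJ)/def2-SVP in the gas phase.

What separates the two ends of the path? The level of the optimisation gives a reaction energy that comes to -70.8 kcal/mol between the separate, relaxed molecules of the two sides, in electronic energy at B3LYP-D3(BJ)/def2-SVP in the gas phase. In the same sequence of single points, the opening entry is a reaction energy that comes to -75.9 kcal/mol between the separate, relaxed molecules of the two sides, in electronic energy at M06-2X/6-31G(d)//B3LYP-D3(BJ)/def2-SVP in the gas phase. Next comes a reaction energy that comes to -67.7 kcal/mol between the separate, relaxed molecules of the two sides, in electronic energy at M06-2X/def2-TZVP//B3LYP-D3(BJ)/def2-SVP in the gas phase. The sequence closes with a reaction energy that comes to -74.2 kcal/mol between the separate, relaxed molecules of the two sides, in electronic energy at PBE0-D3(BJ)/def2-TZVP//B3LYP-D3(BJ)/def2-SVP in the gas phase.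

That leaves the distance of each barrier from the one at the level of the geometry, taken in the same sequence. For the opening single point, with B3LYP-D3(BJ)/def2-SVP as the reference, M06-2X/6-31G(d)//B3LYP-D3(BJ)/def2-SVP gives a barrier, counted from the separated molecules, that is 4.2 kcal/mol higher, in electronic energy in the gas phase. For the second, with B3LYP-D3(BJ)/def2-SVP as the reference, M06-2X/def2-TZVP//B3LYP-D3(BJ)/def2-SVP gives a barrier, counted from the separated molecules, that is 8.6 kcal/mol higher, in electronic energy in the gas phase. For the third, with B3LYP-D3(BJ)/def2-SVP as the reference, PBE0-D3(BJ)/def2-TZVP//B3LYP-D3(BJ)/def2-SVP gives a barrier, counted from the separated molecules, that is 2.9 kcal/mol higher, in electronic energy in the gas phase.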